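`FC(F)(F)c1cccc([C:3]([CH:5]=[C:7]=[O:4])=[O:2])c1.C[C:9]#[C:10]C`

As drawn, an aryl ring sits on the carbonyl carbon C3 of the alpha-oxoketene, one hydrogen sits on its neighbour C5, and a methyl group sits on each alkyne carbon, C9 and C10: `FC(F)(F)c1cccc([C:3]([CH:5]=[C:7]=[O:4])=[O:2])c1.C[C:9]#[C:10]C>>C[c:9]1[o:2][c:3](-c2cccc(C(F)(F)F)c2)[cH:5][c:7](=[O:4])[c:10]1C`.

The step drawn here, read from left to right, is a [4+2] cycloaddition of an alpha-oxoketene with an alkyne to a 4H-pyran-4-one.

What is each molecule? The alpha-oxoketene `[O:4]=[C:7]=[CH:5][C:3](=[O:2])c1cccc(C(F)(F)F)c1` holds a chain of five atoms: O2 double-bonded to C3, C3 singly bonded to C5, C5 double-bonded to C7, and C7 double-bonded to O4. The aryl ring on C3 carries the trifluoromethyl group meta to its point of attachment. The partner `C[C:9]#[C:10]C` is a four-carbon alkyne, with C9 and C10 joined by the triple bond and a methyl group at each end.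

Which atoms meet? The unit O2, C3, C5, C7 has O2 and C7 at its ends, and these two atoms meet the alkyne carbons. O2-C9 forms, and C7-C10 forms.

Which bonds change their order as drawn? C3-C5 rises to a double bond. O2-C3 drops to a single bond, and C5-C7 drops to a single bond. The triple bond C9-C10 drops to a double bond.

What is new in the product? `C[c:9]1[o:2][c:3](-c2cccc(C(F)(F)F)c2)[cH:5][c:7](=[O:4])[c:10]1C` holds a six-membered ring, closed through O2, which now links C3 and C9 as the ring oxygen. C3 bears the aryl ring and C5 its hydrogen, C9 and C10 each bear a methyl group, and C7 bears O4 as the ring carbonyl between C5 and C10.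

On geometries from B3LYP-D3(BJ)/def2-SVP throughout: electronic energies in the gas phase, with barriers from the separated molecules. Between M06-2X/def2-TZVP and ωB97M-V/def2-TZVP this step's barrier moves by -1.0 kcal/mol: from 21.4 kcal/mol to 20.4 kcal/mol. Eight of ten of the 47 steps of its class computed alike show a move between -1.6 kcal/mol and -0.2 kcal/mol, with a median of -0.8 kcal/mol: this step lies inside that span. Add the class's median to a barrier at M06-2X/def2-TZVP: in eight of ten or more of these steps the sum lay within 0.8 kcal/mol of the barrier at ωB97M-V/def2-TZVP; on a next step of the class allow for as much. This step's own sum, 20.6 kcal/mol, misses its barrier at ωB97M-V/def2-TZVP by 0.2 kcal/mol: within the allowance.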